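In `F[C:2]([CH:9]=[CH2:7])=[CH2:5].FC(F)[CH:6]=[O:8]>>FC(F)[C@H:6]1[CH2:7][CH:9]=[C:2](F)[CH2:5][O:8]1` the bonds to be made are C7-C6 and C5-O8. No bond is marked to break outright. C7-C9 drops to a single bond, C2-C5 drops to a single bond, and C6-O8 drops to a single bond, while C9-C2 rises to a double bond. The fluorine stays on C2 and the difluoromethyl group stays on C6, the carbon that carries the stereocentre in the drawn product. The new ring has six atoms: C6, C7, C9, C2, C5 and O8. As drawn, from left to right, this step is a hetero-Diels-Alder reaction of a diene with a heterodienophile. At the transition state the reacting atoms form a ring of six atoms, and the saddle point treated here is the exo one, with the difluoromethyl group as the reference.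

Two molecules enter this step, so any single figure for its barrier leaves questions open. From which zero is it counted? How far does the value move when the energy of the same geometries is taken at another level? And where does the step end?

The setting, unless another is named: electronic energy, ωB97M-V/def2-TZVP//B3LYP-D3(BJ)/def2-SVP, the gas phase, with a barrier measured from the separated molecules. The calculation gives the step a 23.3 kcal/mol barrier above the separated molecules, in electronic energy at ωB97M-V/def2-TZVP//B3LYP-D3(BJ)/def2-SVP in the gas phase. Beside the separated molecules stands a second starting point, the complex of the two partners. Counted from there, the same saddle point carries a 22.9 kcal/mol barrier above the complex of the two partners, in electronic energy at ωB97M-V/def2-TZVP//B3LYP-D3(BJ)/def2-SVP in the gas phase. How far apart do the two zeros lie for the level that produced the geometries? Counted from the complex of the two partners the barrier in electronic energy at B3LYP-D3(BJ)/def2-SVP in the gas phase is 2.2 kcal/mol higher than counted from the separated molecules. Keep basis-set superposition in mind: with a double-zeta basis, partners that sit close use each other's basis functions, so the complex and the saddle point both come out a few kcal/mol too low relative to the separated molecules.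

The next question keeps the structures fixed and changes the method for the energy alone. Across the levels at hand, the barrier in electronic energy above the separated molecules in the gas phase, always with the saddle point and the minima on both sides as optimised at B3LYP-D3(BJ)/def2-SVP, comes to 16.3 kcal/mol at B3LYP-D3(BJ)/def2-SVP, 21.0 kcal/mol at M06-2X/6-311+G(d,p), 17.9 kcal/mol at M06-2X/6-31G(d), 20.2 kcal/mol at ωB97X-D/def2-SVP and 23.3 kcal/mol at ωB97M-V/def2-TZVP. Each of these entries can also be read against the level of the geometries. From B3LYP-D3(BJ)/def2-SVP to M06-2X/6-31G(d)//B3LYP-D3(BJ)/def2-SVP the barrier, counted from the separated molecules, rises by 1.6 kcal/mol; both barriers are in electronic energy in the gas phase. In the same comparison, from B3LYP-D3(BJ)/def2-SVP to M06-2X/6-311+G(d,p)//B3LYP-D3(BJ)/def2-SVP the barrier, counted from the separated molecules, rises by 4.7 kcal/mol; both barriers are in electronic energy in the gas phase. Likewise, from B3LYP-D3(BJ)/def2-SVP to ωB97X-D/def2-SVP//B3LYP-D3(BJ)/def2-SVP the barrier, counted from the separated molecules, rises by 3.9 kcal/mol; both barriers are in electronic energy in the gas phase.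

The last question is where the path ends, at the ring drawn above. The step has a reaction energy of -30.8 kcal/mol between the minima at the two ends of the path, in electronic energy at ωB97M-V/def2-TZVP//B3LYP-D3(BJ)/def2-SVP in the gas phase. The same path shows a reaction energy of -29.4 kcal/mol between the minima at the two ends of the path, in electronic energy at B3LYP-D3(BJ)/def2-SVP in the gas phase.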